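`O[CH:7]=[CH2:8].[H]/N=[C:6](/C)[N:2](C)C`

Making C6-C7 and N2-C8 and breaking N2-C6 is the task in `O[CH:7]=[CH2:8].[H]/N=[C:6](/C)[N:2](C)C>>[H]/N=[C:6](/C)[CH:7](O)[CH2:8][N:2](C)C`: what does each labelled atom carry on either side of the arrow? In this step a carbon-carbon bond forms, a carbon-nitrogen bond forms, a carbon-nitrogen bond breaks and a carbon-carbon double bond becomes a single bond; the steps of its class, steps that start from two molecules, taken from a public data set and computed anew, all share this pattern of bonds between the same elements. For the class it counts which bonds change and which of them share an atom, nothing else in the molecules; no member has more than 10 non-hydrogen atoms.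

One molecule is vinyl alcohol, a two-carbon enol. Its C7 carries the hydroxyl group and one hydrogen and is joined by a double bond to C8, a methylene end. The other molecule is an amidine. Its carbon C6 carries a methyl group, N2 and, by a double bond, an imine nitrogen bearing one hydrogen; N2 is an amine nitrogen with two methyl groups. C6-C7 forms between the amidine carbon and the hydroxyl-bearing carbon of the enol. N2-C8 forms between the amine nitrogen and the methylene end. N2-C6 breaks, and C7-C8 drops to a single bond. At the saddle point C6, C7, C8 and N2 form a ring of four atoms. In the product C6 bears C7 in place of N2, C7 bears C6 beside its hydroxyl group and hydrogen, and C8, a methylene group, bears N2, which is now an amine nitrogen on a carbon chain.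

In this class two molecules meet at the saddle point; its barriers here are measured from the separated molecules, at B3LYP-D3(BJ)/def2-SVP, gas phase, on that level's own geometries and harmonic frequencies. The zero-point energy is the vibrational energy left at absolute zero; the saddle point's share less the starting point's is added to the electronic barrier. This step has an electronic barrier of 56.1 kcal/mol; with zero-point energy it stands at 56.9 kcal/mol: a correction of +0.8 kcal/mol. 210 steps counted for the class: a median correction of +1.1 kcal/mol, four in five between +0.3 kcal/mol and +1.9 kcal/mol; this step's correction lies inside that range. With only the electronic barrier of a further step in hand: add 1.1 kcal/mol, keep 0.8 kcal/mol as margin; at least four of five counted steps lay inside. The rule's answer for this step is 57.2 kcal/mol, the calculated barrier 56.9 kcal/mol; they part by 0.3 kcal/mol: inside the margin.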